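`Brc1ccc(C[C:5]#[CH:4])cc1.C[S:8][OH:9]`

The bonds to be made are C5-H9 and C4-S8, the one to be broken is O9-H9, and their heavy atoms carry labels in the reaction as drawn: `Brc1ccc(C[C:5]#[CH:4])cc1.C[S:8][OH:9]>>C[S@:8](/[CH:4]=[CH:5]/Cc1ccc(Br)cc1)=[O:9]`. The step drawn here, read from left to right, is a syn addition of a sulfenic acid to an alkyne over five centres, giving the vinyl sulfoxide.

On the left stands an alkyne whose end carbon C4 carries one hydrogen, while C5 carries a methylene group joined to a benzene ring with a bromine atom para to it. Beside it stands methanesulfenic acid: a sulfur, S8, bearing a methyl group and the hydroxyl oxygen O9, with H9 on that oxygen. On the right there is one molecule, the sulfoxide. H9 passes from O9 to C5, and S8 attaches at C4. C4 holds S8 and its own hydrogen; C5 holds the former H9 and the methylene group. The carbon pair C5-C4, a triple bond on the left, is drawn as a double bond on the right, with S8 and the methylene group on opposite sides of it and S8 on the same side as H9. At S8 the right side shows the methyl group, C4 and O9, with the link to O9 drawn double where it was single, and the configuration at sulfur is drawn as one definite arrangement.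

One set of geometries, optimised at B3LYP-D3(BJ)/def2-SVP, serves both levels; electronic energies in the gas phase are used throughout; by reaction energy is meant the difference between the separate, relaxed molecules of the two sides. For this step the calculation gives a reaction energy of -21.0 kcal/mol at B3LYP/def2-SVP and of -27.5 kcal/mol at B3LYP-D3(BJ)/def2-SVP; the shift is -6.5 kcal/mol. Among the 289 steps counted for this class, shifts run from -9.7 kcal/mol to -5.6 kcal/mol in eight cases of ten, with a median of -7.2 kcal/mol; this step is among those counted and lies inside that span. As to a further step of the class, its reaction energy at B3LYP/def2-SVP less 7.2 kcal/mol stands for the one at B3LYP-D3(BJ)/def2-SVP, with a margin of 2.5 kcal/mol (how far the span above reaches from its median); the margin tells how well the one level can stand in for the other in this class, not how accurate either is. On this step: -21.0 kcal/mol less 7.2 kcal/mol gives -28.2 kcal/mol; the value computed at B3LYP-D3(BJ)/def2-SVP is -27.5 kcal/mol; 0.7 kcal/mol apart, inside the margin.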